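`CC(=O)[CH2:2][C@H:1](c1ccccc1)[O:7][CH:3]=[O:4]`

H2-O4 forms, H2-C2 breaks and C1-O7 breaks in this reaction: `CC(=O)[CH2:2][C@H:1](c1ccccc1)[O:7][CH:3]=[O:4]>>CC(=O)/[CH:2]=[CH:1]/c1ccccc1.[O:7]=[CH:3][OH:4]`. As drawn, from left to right, this step is an ester pyrolysis (syn elimination of an acid from a carboxylic or carbonic ester). The left side is one molecule, `CC(=O)[CH2:2][C@@H:1]([O:7][CH:3]=[O:4])c1ccccc1`, a formate ester of a four-carbon ketone chain with a phenyl ring on its alcohol carbon. That alcohol carbon is C1, a stereocentre as drawn, and it carries the phenyl ring, one hydrogen, O7 and C2. C2 is a methylene carbon carrying H2, one further hydrogen and the acetyl group. O7 ties C1 to the formyl carbon C3, and C3 bears O4 as its carbonyl oxygen. The right side is two molecules. One is `CC(=O)/[CH:2]=[CH:1]/c1ccccc1`, a ketone with a carbon-carbon double bond between the acetyl group and the phenyl ring, drawn trans. The other is `[O:7]=[CH:3][OH:4]`, formic acid. H2 passes from C2 to O4: the H2-C2 bond is lost, and the new H2-O4 bond makes the hydroxyl group of the acid. The C1-O7 bond breaks. C2-C1 rises to a double bond. O7-C3 rises to a double bond, and C3-O4 drops to a single bond. On the product side C1 carries the phenyl ring, one hydrogen and the double bond to C2, and its stereocentre is gone. The energies are electronic, in the gas phase; both levels are run on one set of geometries, from B3LYP-D3(BJ)/def2-SVP; a reaction energy is the difference between the separate, relaxed molecules of the two sides. For this step the calculation gives a reaction energy of 13.5 kcal/mol at B3LYP-D3(BJ)/def2-SVP and of 14.0 kcal/mol at ωB97M-V/def2-TZVP, a shift of +0.5 kcal/mol. For this class (220 counted steps), the shift has a median of -2.0 kcal/mol, eight of ten from -3.3 kcal/mol to -0.9 kcal/mol; among those counted, this step lies over that span. With a further step of this class in hand, its reaction energy at B3LYP-D3(BJ)/def2-SVP less 2.0 kcal/mol stands for the one at ωB97M-V/def2-TZVP; the margin is 1.3 kcal/mol, that span's farthest reach from its median; that margin is on the change of level alone. On this step: 13.5 kcal/mol less 2.0 kcal/mol gives 11.5 kcal/mol; the calculation at ωB97M-V/def2-TZVP has 14.0 kcal/mol; 2.5 kcal/mol apart, outside the margin.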